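Which bonds between the labelled atoms have to be made and broken in `CC(=O)OC[C:7]1=[C:3](C)[N:8](C)[C:9](=[O:5])[C:6]1=[O:10]>>CC(=O)OC[C:7](/[C:3](C)=[N:8]/C)=[C:6]=[O:10].[C-:9]#[O+:5]`? As drawn, from left to right, this step is a loss of carbon monoxide from a pyrrole-2,3-dione to an imidoylketene. N8-C9 and C9-C6 have to break, and no new bond forms between atoms that were apart. Both of these bonds sit at C9, the carbonyl carbon that stands between N8 and C6 in the reactant `CC(=O)OC[C:7]1=[C:3](C)[N:8](C)[C:9](=[O:5])[C:6]1=[O:10]`. That reactant is a five-membered ring of N8, C9, C6, C7 and C3, with O5 on C9 and O10 on C6 as two neighbouring carbonyl groups, and with a carbon-carbon double bond between C7 and C3. C9 leaves with O5 as carbon monoxide, `[C-:9]#[O+:5]`, where C9-O5 is drawn as a triple bond, with the formal negative charge on C9 and the formal positive charge on O5. The open chain `C/[N:8]=[C:3](\C)[C:7](=[C:6]=[O:10])COC(C)=O` remains. In it, N8-C3 rises to a double bond, C7-C3 drops to a single bond and C6-C7 rises to a double bond, and C6 carries double bonds to both C7 and O10. C3 and N8 each carry a methyl group, and C7 carries an acetoxymethyl group. No structure was relaxed in a solvent model: each such model acts on the gas-phase geometries as they are; as its zero a barrier has the reactant at its lowest located minimum; every barrier here is an electronic energy at B3LYP-D3(BJ)/def2-SVP. This step has a barrier of 56.4 kcal/mol in a conductor-like polarizable continuum model of acetonitrile and one of 58.0 kcal/mol in the SMD (solvation model based on density) continuum model of acetonitrile: the change of model shifts the barrier by +1.6 kcal/mol. Among the steps counted for the class, 245 in all, a median shift of +1.6 kcal/mol is found, and a span of +1.3 kcal/mol to +1.9 kcal/mol for eight of ten; this step is one of the counted; it lies within that span. Turning to a further step of this class, the barrier in the SMD model of acetonitrile is estimated as the one in the conductor-like model of acetonitrile plus 1.6 kcal/mol; that estimate has a margin of 0.3 kcal/mol, the farthest that the span runs from its median; such a margin leaves each model's own error aside. For the step at hand, 56.4 kcal/mol plus 1.6 kcal/mol gives 58.0 kcal/mol, the very value computed in the SMD model of acetonitrile, to the tenth; had nothing been added, 1.6 kcal/mol would lie between the two.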